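In `CC(C)[O-:5]` the oxygen O5 carries the negative charge and sits on a carbon that bears two methyl groups. In `[CH3:3][Br:4]` the carbon C3 holds three hydrogens and the bromine Br4, and nothing else.

What must happen to reach `CC(C)[O:5][CH3:3]` and `[Br-:4]`? The bond O5-C3 forms and the bond C3-Br4 breaks, both in the same step, and the charge ends on bromine.

How high is the saddle point of this step, and in which sense of the word? A convention comes before any value: energies are given in electronic energy at ωB97M-V/def2-TZVP//B3LYP-D3(BJ)/ma-def2-SVP (no p functions on hydrogen) in a conductor-like polarizable continuum model of acetonitrile, unless something else is named, and a barrier is counted from the separated molecules; the geometries were optimised in that medium too.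

In that convention the calculation finds a barrier of 3.9 kcal/mol in electronic energy above the separated molecules at ωB97M-V/def2-TZVP//B3LYP-D3(BJ)/ma-def2-SVP (no p functions on hydrogen) in a conductor-like polarizable continuum model of acetonitrile.

What does the vibrational ground state do to this value? With it included, the climb comes out as a barrier of 4.5 kcal/mol in electronic energy with zero-point energy above the separated molecules at ωB97M-V/def2-TZVP//B3LYP-D3(BJ)/ma-def2-SVP (no p functions on hydrogen) in a conductor-like polarizable continuum model of acetonitrile. As for the size of this correction, going from electronic energy to electronic energy with zero-point energy at B3LYP-D3(BJ)/ma-def2-SVP (no p functions on hydrogen) in a conductor-like polarizable continuum model of acetonitrile moves the barrier, counted from the separated molecules, by 0.5 kcal/mol, which counts as about the same.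

And the thermal terms of the enthalpy? The computed result is a barrier of 4.6 kcal/mol in enthalpy above the separated molecules at ωB97M-V/def2-TZVP//B3LYP-D3(BJ)/ma-def2-SVP (no p functions on hydrogen) in a conductor-like polarizable continuum model of acetonitrile. Here going from electronic energy to enthalpy at B3LYP-D3(BJ)/ma-def2-SVP (no p functions on hydrogen) in a conductor-like polarizable continuum model of acetonitrile moves the barrier, counted from the separated molecules, by 0.6 kcal/mol, which counts as about the same.

What happens on passing to the free energy? For this step going from electronic energy to free energy (harmonic, 1 atm) at B3LYP-D3(BJ)/ma-def2-SVP (no p functions on hydrogen) in a conductor-like polarizable continuum model of acetonitrile raises the barrier, counted from the separated molecules, by 9.8 kcal/mol. The same saddle point then stands at a barrier of 13.7 kcal/mol in free energy (harmonic, 1 atm) above the separated molecules at ωB97M-V/def2-TZVP//B3LYP-D3(BJ)/ma-def2-SVP (no p functions on hydrogen) in a conductor-like polarizable continuum model of acetonitrile.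

How do the softest vibrations enter? Treated in the other way, they lead to a barrier of 14.5 kcal/mol in free energy (low modes after Grimme, 1 atm) above the separated molecules at ωB97M-V/def2-TZVP//B3LYP-D3(BJ)/ma-def2-SVP (no p functions on hydrogen) in a conductor-like polarizable continuum model of acetonitrile.

One choice is still open. The standard state of a free energy for dissolved species is the reference concentration assigned to every species, taken in place of the reference pressure of an ideal gas.

Which value belongs to that reference with the harmonic treatment? The optimised structures yield a barrier of 11.8 kcal/mol in free energy (harmonic, 1 M) above the separated molecules at ωB97M-V/def2-TZVP//B3LYP-D3(BJ)/ma-def2-SVP (no p functions on hydrogen) in a conductor-like polarizable continuum model of acetonitrile.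

And with both choices made at once, the other treatment of the soft vibrations and the reference concentration? The step of `CC(C)[O-]` with `CBr` then has a barrier of 12.6 kcal/mol in free energy (low modes after Grimme, 1 M) above the separated molecules at ωB97M-V/def2-TZVP//B3LYP-D3(BJ)/ma-def2-SVP (no p functions on hydrogen) in a conductor-like polarizable continuum model of acetonitrile.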